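`C[Si](C)(C)O/[CH:9]=[CH:4]/[CH2:3][O:1][C:8](C)=[NH:2]`

Notes to self on the imidate step. N2-C9 has to form and O1-C3 has to break. The reaction as drawn: `C[Si](C)(C)O/[CH:9]=[CH:4]/[CH2:3][O:1][C:8](C)=[NH:2]>>C[Si](C)(C)O[C@H:9]([NH:2][C:8](C)=[O:1])[CH:4]=[CH2:3]`

The step drawn here, read from left to right, is a [3,3]-sigmatropic rearrangement of an allylic imidate to an amide (the Overman type).

Reactant side, atom by atom. C8 carries a methyl group, a double bond to N2 and a single bond to O1. N2 holds one hydrogen. O1 links C8 to C3, the methylene carbon, and C3 is bonded to C4. C4 and C9 share the carbon-carbon double bond, and C9 carries the trimethylsilyloxy group through its oxygen.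

Product side. N2 now sits on C9, and C8 has its double bond to O1, an amide unit on nitrogen. C3 and C4 share the carbon-carbon double bond, with C3 as a terminal methylene. C9 bears a hydrogen, the silyloxy oxygen, N2 and C4, four different groups, and it is drawn as a stereocentre.

The drawing also moves the double bonds along the chain. C8-O1 rises to a double bond and N2-C8 drops to a single bond. C3-C4 rises to a double bond and C4-C9 drops to a single bond. Going round from O1 through C8, N2, C9, C4 and C3 counts six atoms, and at the transition state the reacting atoms form a ring of six atoms, in a chair shape.

The level is B3LYP-D3(BJ)/def2-SVP in the gas phase, the energies are given in electronic energy and a barrier is counted from the minimum at the reactant end of the path, unless something else is named. Bond orders are Wiberg bond orders in the IAO basis.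

Now look at N2-C9 and O1-C3. 1% into the stretch of the path in which the bonds change, the electronic energy at B3LYP-D3(BJ)/def2-SVP in the gas phase stands at 16.8 kcal/mol above the minimum at the reactant end of the path; N2-C9 is 2.53 Å long (bond order 0.04), O1-C3 is 1.51 Å long (0.83).

How high is the top of the climb? The climb comes out as a 28.8 kcal/mol barrier at B3LYP-D3(BJ)/def2-SVP in the gas phase, in electronic energy, above the minimum at the reactant end of the path. Beside that stands a 34.7 kcal/mol barrier at ωB97M-V/def2-TZVP//B3LYP-D3(BJ)/def2-SVP in the gas phase, in electronic energy, above the minimum at the reactant end of the path.

Where on the way does the transition state lie? The transition state comes at 42% of the stretch of the path in which the bonds change.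

How far have N2-C9 and O1-C3 changed at that point? The two forming and breaking bonds have made 45% of their change in bond order at the transition state, on average: by that measure (under 40% early, over 60% late) it is central; where it lies on the way, in per cent of the stretch, is another measure.

Do N2-C9 and O1-C3 change together or one after the other? Along the path N2-C9 lags behind O1-C3. Bond by bond, O1-C3 has made half of its change by 32% of the stretch of the path in which the bonds change, and N2-C9 has made half of its change by 61% of that stretch. The path has a single stage.

Look again at N2 and C9, and at O1 and C3. 74% into the stretch of the path in which the bonds change, the electronic energy at B3LYP-D3(BJ)/def2-SVP in the gas phase stands at 19.8 kcal/mol above the minimum at the reactant end of the path; N2-C9 is 1.89 Å long (bond order 0.63), O1-C3 is 2.35 Å long (0.08). The point at 74% of that stretch is not the path's end: its energy stands 36.4 kcal/mol above the minimum at the product end of the path. The step has a reaction energy of -16.6 kcal/mol at B3LYP-D3(BJ)/def2-SVP in the gas phase, in electronic energy, between the minima at the two ends of the path.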